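Let us start with what is drawn on the board. The reactant is `C[C@H:7]1C[N:4]1CC#N`, a three-membered ring of two carbons and one nitrogen. C7 is a ring carbon that carries a methyl group and the hydrogen H7. N4 is the ring nitrogen, directly joined to C7, and it carries a cyanomethyl group. The product is `C[C-:7]1C[NH+:4]1CC#N`, with the ring still closed, a formal negative charge on C7 and a formal positive charge on N4. Two bonds change. C7-H7 breaks. N4-H7 forms. The reacting atoms C7, H7 and N4 make a ring of three atoms at the transition state.

What would one expect from the drawing alone? The forecaster reasoned that a hydrogen passing between two directly bonded atoms would have to cross a tight three-centre arrangement with poor overlap on both partners. It reasoned that the negative charge on C7 would find no group to take it up, and that the methyl group would if anything make things harder. The forecaster thought the cyano group would make the lone pair on nitrogen a poorer base. It reasoned that two opposite charges in a small molecule without solvent would be costly, so that the product should sit high above the reactant. The forecaster concluded that the barrier should be very high. The forecaster inferred that the transition state should be late, with the hydrogen close to its final place on nitrogen. It expected the bond from carbon to hydrogen to stretch before the bond from nitrogen to hydrogen tightens. It pictured one smooth event, and expected no plateau on the way.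

Now we walk the path from the reactant end. We write two conventions on the board: barriers are counted from the minimum at the reactant end of the path; unless something else is named they are given in electronic energy, in the gas phase, at B3LYP-D3(BJ)/def2-SVP. Also, by bond order is meant the Wiberg bond order in the IAO basis.

We stop at a point of the path and look at where H7 stands between its two partners: 27% into the stretch of the path in which the bonds change, the electronic energy at B3LYP-D3(BJ)/def2-SVP in the gas phase stands at 72.4 kcal/mol above the minimum at the reactant end of the path; N4-H7 is 1.44 Å long (bond order 0.21), C7-H7 is 1.20 Å long (0.72).

Next we ask where the top is. The calculation puts it like this: the transition state lies at 52% of the stretch of the path in which the bonds change. On its character, the blind forecast that the transition state would be late does not hold: judged by how far the bond changes have come, the transition state is central.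

How high is that top? The calculation gives a barrier of 79.1 kcal/mol in electronic energy above the minimum at the reactant end of the path at B3LYP-D3(BJ)/def2-SVP in the gas phase. On the same geometries it also gives a barrier of 77.6 kcal/mol in electronic energy above the minimum at the reactant end of the path at ωB97M-V/def2-TZVP//B3LYP-D3(BJ)/def2-SVP in the gas phase. Held against the estimate, the blind forecast of 70.0 kcal/mol for the barrier in electronic energy above the minimum at the reactant end of the path at B3LYP-D3(BJ)/def2-SVP in the gas phase came out 9.1 kcal/mol too low.

Now the sequence of the two bonds. For the bond to nitrogen, N4-H7 is half changed at 48% of the stretch of the path in which the bonds change. For the bond to carbon, C7-H7 is half changed at 46% of that stretch. On the sequence, the blind forecast that C7-H7 would change before N4-H7 along the path stays open: the calculation does not settle it.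

Beyond the top we look once again at H7 and its two distances: 73% into the stretch of the path in which the bonds change, the electronic energy at B3LYP-D3(BJ)/def2-SVP in the gas phase stands at 76.8 kcal/mol above the minimum at the reactant end of the path; N4-H7 is 1.09 Å long (bond order 0.69), C7-H7 is 1.53 Å long (0.21).

That leaves the form of the path as a whole: the blind forecast that the path would run in one stage holds: the path runs in one stage.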